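A: In `FC(F)(F)[C:1](=[N+:5]=[N-:8])/[CH:6]=[N:4]/c1ccoc1>>FC(F)(F)[c:1]1[n:5][n:8][n:4](-c2ccoc2)[cH:6]1`, a trifluoromethyl group sits on the diazo carbon C1 and a furyl ring sits on the imine nitrogen N4. C6 carries one hydrogen and joins C1 to N4, while N5 links C1 to the terminal nitrogen N8, so all five future ring atoms already stand in one chain.

B: Which bond has to form?

A: One new bond, N4-N8, joins the two ends of that chain.

As drawn, from left to right, this step is a ring closure of an alpha-diazoimine to a 1,2,3-triazole.

B: What should the two groups do to the closure?

A: The forecaster argued that the trifluoromethyl group would pull electron density out of the diazo unit. It reasoned that N8 would then be less electron rich and that the barrier would be pushed up. From the structures one would also expect a closure that runs strongly downhill. The forecaster concluded that such a closure would leave the forming bond long at the transition state.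

B: How far apart are the two nitrogens at the saddle point?

A: The optimised transition state has N4-N8 measuring 2.27 Å at the transition state, against N4-N8 measuring 1.36 Å at the product end of the path. The blind forecast of 2.05 Å for N4-N8 at the transition state came out 0.22 Å too short.

B: And the bonding at that point?

A: Here bond orders are Wiberg bond orders in the IAO basis and charges are IAO charges, at B3LYP-D3(BJ)/def2-SVP. N4-N8 has covered 21% of the way to its product bond order at the transition state. Around the ring, the calculation has C6-C1 with a bond order of 1.18, N4-C6 with a bond order of 1.67 and N5-N8 with a bond order of 2.24. On its position along the path, the transition state is early.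

B: Is there an intermediate on the way?

A: The path runs in two stages through a single transition state, with no minimum between them.

B: How high is the climb to that saddle point?

A: For the energies, here the level is M06-2X/def2-TZVP//B3LYP-D3(BJ)/def2-SVP in the gas phase, energies are told in enthalpy and a barrier is measured from the minimum at the reactant end of the path, save where something else is named. In the calculation, the barrier in enthalpy above the minimum at the reactant end of the path in the gas phase, always with the saddle point and the minima on both sides as optimised at B3LYP-D3(BJ)/def2-SVP, comes to 5.7 kcal/mol at B3LYP-D3(BJ)/def2-SVP, 6.0 kcal/mol at B3LYP/6-31G(d), 5.5 kcal/mol at B3LYP-D3(BJ)/6-31G(d), 7.0 kcal/mol at PBE0-D3(BJ)/def2-TZVP and 10.5 kcal/mol at M06-2X/def2-TZVP. The blind forecast of 17.0 kcal/mol for the barrier in enthalpy above the minimum at the reactant end of the path at M06-2X/def2-TZVP//B3LYP-D3(BJ)/def2-SVP in the gas phase came out 6.5 kcal/mol too high.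

B: What happens to the barrier with a continuum model around the molecule?

A: Going from the gas phase to the SMD (solvation model based on density) continuum model of acetonitrile at B3LYP-D3(BJ)/def2-SVP, in electronic energy, moves the barrier, counted from the minimum at the reactant end of the path, by 0.3 kcal/mol: the two values count as about the same.

B: And where does the step end?

A: The closure to `FC(F)(F)c1cn(-c2ccoc2)nn1` comes with a reaction energy of -19.5 kcal/mol between the minima at the two ends of the path, in enthalpy at M06-2X/def2-TZVP//B3LYP-D3(BJ)/def2-SVP in the gas phase.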